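What happens to the atoms in this step, and how high is its barrier?

Start with the groups at the reacting atoms, as drawn: `C[C:9]#[N+:10][CH-:3]/[CH:2]=[C:4](/C(F)(F)F)[CH3:6]>>C/[CH:9]=[N:10]/[CH:3]=[CH:2]\[C:4](C(F)(F)F)=[CH2:6]`. C6 is the carbon of a methyl group and carries H6; it sits on C4, which also bears a trifluoromethyl group. C9, the atom that receives H6, bears a methyl group of its own and is triply bonded to N10. As drawn, from left to right, this step is a [1,6] shift of hydrogen from a methyl group, cis to the dipole on the far carbon of the vinyl group, to the nitrile carbon of a C-vinyl nitrile ylide, giving a 2-azatriene.

Now read the reactant along its chain. N10 carries a formal positive charge, and its neighbour C3, with one hydrogen, carries a formal negative charge. C3 is singly bonded to C2, which also has one hydrogen and is doubly bonded to C4. The chain from C9 to C6 counts six atoms. In the step, H6-C6 breaks and H6-C9 forms. C6-C4 rises to a double bond, C2-C3 rises to a double bond, C4-C2 drops to a single bond, and C9-N10 drops to a double bond. In the product, `[CH2:6]=[C:4](/[CH:2]=[CH:3]\[N:10]=[CH:9]\C)C(F)(F)F`, C9 now bears the former H6 beside its methyl group, C6 is a methylene end, and the drawing carries no formal charge.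

The class here is one where one molecule passes through the saddle point; the barriers stand above the reactant at its lowest located minimum, and B3LYP-D3(BJ)/def2-SVP, gas phase, supplied energies, geometries and harmonic frequencies. No vibration is ever at rest; what all of them keep at absolute zero is the zero-point energy, and its change enters the barrier. A barrier of 11.9 kcal/mol with zero-point energy stands beside this step's electronic barrier of 13.9 kcal/mol: the correction is -2.0 kcal/mol. 166 steps counted for the class: a median correction of -2.2 kcal/mol, four in five between -2.5 kcal/mol and -2.0 kcal/mol; this step's correction lies at the upper end of that range. On a further step of the class take 2.2 kcal/mol off the electronic barrier and keep a margin of 0.3 kcal/mol: that held in at least four of five counted steps. The rule's answer for this step is 11.7 kcal/mol, the calculated barrier 11.9 kcal/mol; they part by 0.2 kcal/mol: inside the margin.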